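Start at the reactant end of the path, with one molecule and every bond of its ring in place: `O=[S:6]1(=O)[CH2:3][CH:10]=[CH:1][CH:4]=[C:5](c2ccccc2Cl)[CH2:2]1`. The ring has seven atoms: S6, C3, C10, C1, C4, C5 and C2. S6 carries two oxygens and is bonded to the two methylene carbons C3 and C2. C10-C1 and C4-C5 are the two double bonds of the ring, C1-C4 stands between them as a single bond, and C5 carries a phenyl ring with a chlorine on the carbon next to the point of attachment. C10, C1 and C4 carry one hydrogen each.

Drawn in full, the step is `O=[S:6]1(=O)[CH2:3][CH:10]=[CH:1][CH:4]=[C:5](c2ccccc2Cl)[CH2:2]1>>O=[S:6]=O.Clc1ccccc1[C:5](/[CH:4]=[CH:1]\[CH:10]=[CH2:3])=[CH2:2]`. The step drawn here, read from left to right, is a cheletropic loss of sulfur dioxide from a 2,7-dihydrothiepine 1,1-dioxide to a hexa-1,3,5-triene whose middle double bond is cis along the chain. Two bonds break, C3-S6 and C2-S6, and S6 leaves with its two oxygens as sulfur dioxide. The six carbons stay joined as an open chain with methylene ends at C3 and C2, and the chlorophenyl group stays on C5. In the drawing C3-C10, C1-C4 and C5-C2 rise to double bonds, while C10-C1 and C4-C5 drop to single bonds.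

What follows is electronic energy at B3LYP-D3(BJ)/def2-SVP in the gas phase wherever nothing else is named, with each barrier counted from the minimum at the reactant end of the path. By bond order is meant the Wiberg bond order in the IAO basis. The bonds to watch are the two on S6, C3-S6 on one side of the ring and C2-S6 on the other. How long are C3-S6 and C2-S6 partway up the climb, and where does the energy stand there? 25% into the stretch of the path in which the bonds change, the electronic energy at B3LYP-D3(BJ)/def2-SVP in the gas phase stands at 13.9 kcal/mol above the minimum at the reactant end of the path; C3-S6 is 2.25 Å long (bond order 0.45), C2-S6 is 1.95 Å long (0.62).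

Where does the transition state lie? The transition state comes at 48% of the stretch of the path in which the bonds change. Judged by how far the bond changes have come at the transition state, 63% on average (under 40% early, over 60% late), the transition state is late; the per cent of the stretch says where it lies on the way, which is another measure. The path runs in two stages through a single transition state, with no minimum between them.

How high does the transition state stand? The calculation gives a barrier of 19.3 kcal/mol in electronic energy above the minimum at the reactant end of the path at B3LYP-D3(BJ)/def2-SVP in the gas phase. Beside it stands a barrier of 35.9 kcal/mol in electronic energy above the minimum at the reactant end of the path at ωB97M-V/def2-TZVP//B3LYP-D3(BJ)/def2-SVP in the gas phase.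

Back to S6 and its two neighbours, C3 and C2. On the far side of the transition state, how long are C3-S6 and C2-S6, and where does the energy stand? 97% into the stretch of the path in which the bonds change, the electronic energy at B3LYP-D3(BJ)/def2-SVP in the gas phase stands at 13.7 kcal/mol above the minimum at the reactant end of the path; C3-S6 is 2.96 Å long (bond order 0.03), C2-S6 is 2.71 Å long (0.09). The point at 97% of that stretch is not the path's end: its energy stands 2.3 kcal/mol above the minimum at the product end of the path. The step has a reaction energy of 11.4 kcal/mol in electronic energy between the minima at the two ends of the path at B3LYP-D3(BJ)/def2-SVP in the gas phase. The def2-SVP basis is too small for the bonds of oxidised sulfur. With the geometries unchanged, a better level, ωB97M-V/def2-TZVP, gives this step a reaction energy of +21.8 kcal/mol.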